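Bonds to make and break, reading `[CH2:8]=[NH+:4][CH2-:3].CO/[CH:6]=[CH:7]/C>>CO[C@H:6]1[CH2:3][NH:4][CH2:8][C@@H:7]1C`: C8-C7 and C3-C6 form. C8-N4 and C7-C6, both drawn double, each drop to a single bond. As drawn, from left to right, this step is a 1,3-dipolar cycloaddition of an azomethine ylide to an alkene. The ylide `[CH2:8]=[NH+:4][CH2-:3]` is a chain of three atoms: C8, a methylene end, double-bonded to N4; N4, bearing one hydrogen and the formal plus charge; and C3, the other methylene end, bearing the formal minus charge. The alkene `CO/[CH:6]=[CH:7]/C` is drawn trans, with a methoxy group and one hydrogen on C6, and a methyl group and one hydrogen on C7. New in the product `CO[C@H:6]1[CH2:3][NH:4][CH2:8][C@@H:7]1C`: a saturated ring of C3, N4, C8, C7 and C6, with N4 now a neutral amine nitrogen and C6 and C7 both stereocentres. The class here is one where two molecules meet at the saddle point; the barriers stand above the separated molecules, and B3LYP-D3(BJ)/def2-SVP, gas phase, supplied energies, geometries and harmonic frequencies. To the electronic barrier is added the change in zero-point energy, the energy that a molecule's vibrations keep even at absolute zero. This step's correction, +1.3 kcal/mol, is the barrier with zero-point energy, 3.4 kcal/mol, less the electronic barrier, 2.1 kcal/mol. The median of the corrections over 170 counted steps of this class is +1.5 kcal/mol; between +1.1 kcal/mol and +1.9 kcal/mol lie four of five; the step told here lies inside that range. With 1.5 kcal/mol added, the electronic barrier met the barrier with zero-point energy within 0.4 kcal/mol in at least four of five counted steps; the same serves for a further step of the class. On this step the rule predicts 3.6 kcal/mol, the calculation finds 3.4 kcal/mol, 0.2 kcal/mol away, inside the margin.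

How often such an estimate holds was counted on some computed cases of the class; for further cases it may hold less often.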